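All the bonds stay in place across this step, and the start and the end share a single drawing: `O=C(NCc1ccc(Cl)cc1Cl)C1C[CH2:2][N:6]([C:5](=[O:1])[c:4]2cccs2)[CH2:3]C1`. The carbonyl carbon C5 carries O1, the thiophene ring through C4, and the ring nitrogen N6, whose methylene neighbours are C2 and C3. At the far position of that piperidine ring hangs a carboxamide whose nitrogen bears a dichlorobenzyl group. The moving part is C5-N6. The step is a turn about the bond from carbon to nitrogen of a tertiary amide. The piperidine ring and its side chain keep their connections throughout, and the account below stays with the atoms around C5. The geometries and energies stem from the neural network potential OrbMol v2.

The forecaster read C5-N6 as a bond with partial double-bond character, fed by the nitrogen lone pair donating into the carbonyl, and took rotation to break that donation. With the carboxamide far off at the opposite ring position, C2 and C3 looked almost equivalent, and the forecaster therefore took the ends as almost equal in energy, with the barrier set by the amide itself. The forecaster then placed the barrier below that of a simple dialkyl acetamide, on several counts. The electron-rich thiophene competed with the nitrogen lone pair for the carbonyl, and crowding between the aromatic ring and the methylene cis to it raised the start a little, while the saddle point relieved that crowding and let the thiophene stay coplanar with the carbonyl. A gas-phase calculation, the forecaster added, offered no polar stabilisation of the more polar planar amide. At the transition state the forecaster pictured N6 pyramidalising, its lone pair leaving the carbonyl's pi system and the axis stretching to almost a single-bond length.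

The calculation opens with the ends of the step. The side of O1 is held by C2 in the first minimum and by C3 in the second minimum. Gas-phase electronic energy is meant, counted from the starting minimum. The end lies at -0.6 kcal/mol against the start, which counts as level. C2 and C3 are alike in the drawing, so any gap between the ends comes from the shape of the rest. Between these ends the path passes over a 9.0 kcal/mol barrier. A single initial conformer lies behind the barrier. The guess for the barrier, 14.0 kcal/mol, proved 5.0 kcal/mol too high. The potential aims to copy ωB97M-V in def2-TZVPD.

The torsions trace the turn itself. The torsion O1-C5-N6-C3 is about 145° in the first minimum, 62° at the transition state and about 0° in the second minimum. The torsion angle O1-C5-N6-C2 goes from about 0° through -60° in the transition state to about -140°. At the transition state both groups on N6 lean toward O1, one on each face of the carbonyl plane. The bond under rotation comes next. C5-N6 goes from 1.38 Å in the first minimum to 1.44 Å at the saddle and to 1.38 Å in the second minimum. The guess of 1.45 Å for the axis at the transition state ended up 0.01 Å too long. Attention then moves to the nitrogen, where C2, C3 and C5 meet. The total of the bond angles around N6 moves from 349° through about 330° in the transition state to 348°. The carbonyl carbon gives readings of its own on its remaining bonds. C5-C4 goes from 1.49 Å through 1.46 Å at the transition state to 1.49 Å. In the first minimum C5-O1 is 1.22 Å, at the transition state 1.21 Å, in the second minimum 1.22 Å. The thiophene ring stays attached at C4 throughout. A turn about C5-C4 comes with the motion. Just one of the two ways over the top was followed.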